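What separates the two computed barriers of this hydrogen shift, and what do I allow for on a next step of its class?

Look at the drawing first: `c1coc([C:2]#[N+:10][CH-:8][C:6]2=[C:4]([CH3:1])CCC2)c1>>c1coc(/[CH:2]=[N:10]/[CH:8]=[C:6]2/CCC[C:4]2=[CH2:1])c1`. A furan ring sits on C2, and C2 is triply bonded to N10, which carries the formal positive charge. N10 is joined to C8, a carbon with one hydrogen and the formal negative charge. C8 is attached to C6, a member of a five-membered carbocycle, and C6 is double-bonded to its ring neighbour C4. C4 carries the methyl group C1, and H1 is one of the three hydrogens of that methyl group.

As drawn, from left to right, this step is a [1,6] shift of hydrogen from a methyl group, cis to the dipole on the far carbon of the vinyl group, to the nitrile carbon of a C-vinyl nitrile ylide, giving a 2-azatriene.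

H1 passes from C1 to C2: the H1-C1 bond breaks and the H1-C2 bond forms. In the same step, C1-C4 rises to a double bond, which gives a methylene end on the ring. C6-C8 also rises to a double bond, and C4-C6 drops to a single bond. C2 now bears the former H1 and the furan ring and is double-bonded to N10, and no formal charge remains.

The geometries come from B3LYP-D3(BJ)/def2-SVP; the barriers, electronic energies in the gas phase, count from the reactant at its lowest located minimum. -1.9 kcal/mol: by so much this step's barrier moves from B3LYP/def2-SVP, 16.7 kcal/mol, to B3LYP-D3(BJ)/def2-SVP, 14.8 kcal/mol. The median move among 166 steps of its class computed alike is -1.9 kcal/mol; eight of ten of those steps lie between -3.2 kcal/mol and -0.7 kcal/mol: this step lies inside that span. Take the barrier at B3LYP/def2-SVP of a next step computed alike and add the median of its class; the barrier at B3LYP-D3(BJ)/def2-SVP should lie within 1.3 kcal/mol of that: eight of ten or more of the counted steps lay inside. By themselves this step's two barriers differ by 1.9 kcal/mol; the median puts the sum at 14.8 kcal/mol, a distance of 0.0 kcal/mol: within the allowance. The 166 steps counted do not include this step.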